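The case discussed here joins a ketene bearing an aroyl group to a terminal alkyne bearing a methoxy group: `Fc1cccc([C:7]([CH:1]=[C:9]=[O:5])=[O:4])c1.CO[C:10]#[CH:3]>>CO[c:10]1[o:4][c:7](-c2cccc(F)c2)[cH:1][c:9](=[O:5])[cH:3]1`. On the ketene side, C9 is the carbonyl carbon of the cumulated unit, double-bonded to O5 and to C1. C1 carries one hydrogen and links C9 to C7. C7 is a second carbonyl carbon: it holds O4 by a double bond and carries the aromatic ring, whose fluorine stands meta to the point of attachment. The ketene therefore presents a chain of four atoms, O4, C7, C1 and C9, and the two ends of that chain, O4 and C9, are the atoms that take up new bonds. On the alkyne side, C10 carries the methoxy oxygen, C3 carries the one hydrogen, and a triple bond joins the two. Which atoms of the two molecules meet can be read off the product. O4 is bonded there to C10, the carbon with the methoxy group, and C9 is bonded to C3, the carbon with the hydrogen. Hence O4-C10 forms and C9-C3 forms, and no bond is drawn as breaking. The product as drawn holds a six-membered ring with one ring oxygen. Every heavy atom of both reactants is still present in it, with the methoxy group on one carbon beside the ring oxygen, the fluorinated aromatic ring on the other, and the exocyclic carbonyl group opposite the ring oxygen.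

Each number in a solvent rests on single points at the gas-phase geometries, in electronic energy at B3LYP-D3(BJ)/def2-SVP, and is set against the gas phase; the barrier is counted from the complex of the two partners; up to 0.5 kcal/mol counts as about the same. For this step the calculation gives a barrier of 9.4 kcal/mol in the gas phase. Acetonitrile raises the barrier by 1.2 kcal/mol in the conductor-like model and raises it by 1.1 kcal/mol in SMD. Toluene raises the barrier by 0.6 kcal/mol in the conductor-like model and raises it by 0.1 kcal/mol in SMD: the second counts as about the same as in the gas phase. The methoxy group stands on C10 in the alkyne and in the product alike. Of the two solvents in the conductor-like model, acetonitrile gives the higher barrier, by 0.6 kcal/mol. The aromatic ring stands on C7 in the ketene and in the product alike. Charges are IAO charges. The labelled atoms are O4 and C7 of the aroyl carbonyl group, C1 and C9 of the ketene with O5 on C9, and C10 and C3 of the alkyne; at them O4-C10 and C9-C3 form, C7-C1 rises to a double bond, O4-C7 drops to a single bond, C1-C9 drops to a single bond, C10-C3 goes from a triple to a double bond, and O5-C9 is drawn double on both sides. At the transition state the labelled atoms bear about as much charge, signs aside, as at the reactant end of the path. In every 100 steps computed alike whose labelled atoms bear about as much charge, signs aside, at the transition state, acetonitrile in the conductor-like model lowers the barrier in 46, raises it in 18 and leaves it about the same in 36: this step belongs to the 18 with the higher barrier; in SMD acetonitrile raises this step's barrier.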